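`COC(=O)[N-:2][N+:6](C)=[CH2:1].C[CH:8]=[CH2:7]`

The question asks which bonds change when the two molecules below combine, and how high the barrier of that step stands under each set of conditions computed.

N2 carries the methoxycarbonyl group and a formal negative charge. Its neighbour N6 carries a methyl group, a formal positive charge and a double bond to C1, a methylene carbon. The other molecule is an alkene with a methyl group on C8 and a bare methylene end at C7. The reaction as drawn is `COC(=O)[N-:2][N+:6](C)=[CH2:1].C[CH:8]=[CH2:7]>>COC(=O)[N:2]1[N:6](C)[CH2:1][CH2:7][C@H:8]1C`.

Reading the two sides against each other answers the part about bonds. C1, N6 and N2 make a chain of three atoms, and its two ends, C1 and N2, each take up a new partner. C1 bonds to the methylene end of the alkene, so C1-C7 forms. N2 bonds to the methyl-bearing carbon, so N2-C8 forms. C1-N6 drops to a single bond, and C7-C8 drops to a single bond. The bond between the two nitrogens is single on both sides.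

Both formal charges are gone in the product: N2 has single bonds to the carbonyl carbon, N6 and C8, and N6 has single bonds to its methyl group, C1 and N2. C8 is now a stereocentre holding a hydrogen, its methyl group, C7 and N2. Nothing is lost and no hydrogen moves, so the product holds every atom of both molecules. The product is a saturated five-membered ring with two adjacent nitrogens. This change passes through a single saddle point of exo shape. The remaining part of the question is the height of that saddle point.

Energies are electronic, at B3LYP-D3(BJ)/def2-SVP; the barrier is counted from the complex of the two partners; each number in a solvent rests on single points at the gas-phase geometries and is set against the gas phase; 0.5 kcal/mol or less counts as about the same. For this exo saddle point the calculation finds a barrier of 6.1 kcal/mol in the gas phase. For acetonitrile, the conductor-like model raises the barrier by 2.0 kcal/mol; SMD raises it by 1.5 kcal/mol. For toluene, the conductor-like model raises the barrier by 1.1 kcal/mol; SMD raises it by 0.3 kcal/mol: the second counts as about the same as in the gas phase. Acetonitrile leaves the barrier 0.9 kcal/mol above where toluene leaves it, both in the conductor-like model. Charges are IAO charges. The labelled atoms as drawn are C1, N6 and N2 of the chain and C7 and C8 of the alkene; at them C1-C7 and N2-C8 form, C1-N6 drops to a single bond and C7-C8 drops to a single bond. Signs aside, the labelled atoms bear 0.21 e less charge at the transition state than at the reactant end of the path. In every 100 steps computed alike whose labelled atoms bear over 0.10 e less charge, signs aside, at the transition state, acetonitrile in the conductor-like model lowers the barrier in 31, raises it in 34 and leaves it about the same in 35: this step belongs to the 34 with the higher barrier; in SMD acetonitrile raises this step's barrier.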